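Here is the step as drawn: `C[Si](C)(C)O/[CH:5]=[CH:6]\[CH2:2][O:1][C:9](C(F)(F)F)=[NH:4]>>C[Si](C)(C)O[C@H:5]([CH:6]=[CH2:2])[NH:4][C:9](C(F)(F)F)=[O:1]`. I read the groups first. C5 carries the silyloxy group and is double-bonded to C6. C2 is a methylene end, bonded to C6 and to O1. C9 carries the trifluoromethyl group, with a single bond to O1 and a double bond to N4.

As drawn, from left to right, this step is a [3,3]-sigmatropic rearrangement of an allylic imidate to an amide (the Overman type).

I commit to the bond changes. N4-C5 forms and O1-C2 breaks in the same step. C9-O1 rises to a double bond and N4-C9 drops to a single bond. C6-C5 drops to a single bond and C2-C6 gains double-bond character. The reacting atoms close a ring of six atoms at the transition state, in a chair.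

How high should the barrier be? The forecaster reasoned that the trifluoromethyl group would make N4 less basic and weaken its bonding to C5. It thought that the same group would also make O1 more willing to release C2, and that the net effect on the barrier would be modest. The silyloxy group was thought to be the important one. C5 should take on partial positive charge as O1 leaves, and a lone pair on the silyloxy oxygen should stabilise that charge. A silyloxy end of this kind should therefore lower the barrier against a bare allylic imidate.

The forecaster reasoned that forming the trifluoroacetamide would be strongly favourable overall. It argued that the carbonyl-amide pairing should be much more stable than a carbon-nitrogen double bond beside an ester-like oxygen. The product would give up the conjugation of the silyloxy oxygen with the double bond, but it would gain a centre at C5 whose two heteroatoms should stabilise each other. The net should be clearly downhill.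

Now I need a number. The level is ωB97M-V/def2-TZVP//B3LYP-D3(BJ)/def2-SVP in the gas phase, the energies are given in electronic energy and a barrier is counted from the reactant at its lowest located minimum, unless something else is named. In the calculation, the climb comes out as a 31.2 kcal/mol barrier above the reactant at its lowest located minimum, in electronic energy at ωB97M-V/def2-TZVP//B3LYP-D3(BJ)/def2-SVP in the gas phase. The blind forecast of 23.0 kcal/mol for the barrier in electronic energy above the reactant at its lowest located minimum at ωB97M-V/def2-TZVP//B3LYP-D3(BJ)/def2-SVP in the gas phase came out 8.2 kcal/mol too low.

Where does the count begin? The minimum at the reactant end of the path is a starting point of its own, and from it the same saddle point has a 24.1 kcal/mol barrier above the minimum at the reactant end of the path, in electronic energy at ωB97M-V/def2-TZVP//B3LYP-D3(BJ)/def2-SVP in the gas phase.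

I turn to the level of theory. Level after level on the same structures (the saddle point and the minima on both sides, from B3LYP-D3(BJ)/def2-SVP), the barrier in electronic energy above the reactant at its lowest located minimum in the gas phase reads 24.1 kcal/mol at B3LYP-D3(BJ)/def2-SVP, 33.0 kcal/mol at M06-2X/6-31G(d), 29.3 kcal/mol at PBE0-D3(BJ)/def2-SVP, 31.5 kcal/mol at ωB97X-D/def2-SVP and 31.2 kcal/mol at ωB97M-V/def2-TZVP. I take the shifts one at a time. Going from B3LYP-D3(BJ)/def2-SVP to M06-2X/6-31G(d)//B3LYP-D3(BJ)/def2-SVP, in electronic energy in the gas phase, raises the barrier, counted from the reactant at its lowest located minimum, by 8.9 kcal/mol. Next, going from B3LYP-D3(BJ)/def2-SVP to PBE0-D3(BJ)/def2-SVP//B3LYP-D3(BJ)/def2-SVP, in electronic energy in the gas phase, raises the barrier, counted from the reactant at its lowest located minimum, by 5.2 kcal/mol. Then, going from B3LYP-D3(BJ)/def2-SVP to ωB97X-D/def2-SVP//B3LYP-D3(BJ)/def2-SVP, in electronic energy in the gas phase, raises the barrier, counted from the reactant at its lowest located minimum, by 7.4 kcal/mol.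

Now I follow the step to its end. The step ends with a -18.6 kcal/mol reaction energy between the reactant and the product, each at its lowest located minimum, in electronic energy at ωB97M-V/def2-TZVP//B3LYP-D3(BJ)/def2-SVP in the gas phase. The blind forecast of -16.0 kcal/mol for the reaction energy in electronic energy between the reactant and the product, each at its lowest located minimum at ωB97M-V/def2-TZVP//B3LYP-D3(BJ)/def2-SVP in the gas phase came out 2.6 kcal/mol too high. The path shows a -19.4 kcal/mol reaction energy between the minima at the two ends of the path, in electronic energy at ωB97M-V/def2-TZVP//B3LYP-D3(BJ)/def2-SVP in the gas phase. I close on a -20.0 kcal/mol reaction energy between the minima at the two ends of the path, in electronic energy at B3LYP-D3(BJ)/def2-SVP in the gas phase.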